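`CCC[C:9]#[N+:8][CH-:7][C:4](C)=[C:10](C)[CH3:2]`

What does swapping the propyl group on C9 for a cyano group do to this hydrogen shift?

What stays the same in both reactions is the chain of reacting atoms: in the propyl member `CCC[C:9]#[N+:8][CH-:7][C:4](C)=[C:10](C)[CH3:2]>>CCC/[CH:9]=[N:8]/[CH:7]=[C:4](/C)[C:10](C)=[CH2:2]`, in the cyano member `C[C:10]([CH3:2])=[C:4](C)[CH-:7][N+:8]#[C:9]C#N>>C[C:10](=[CH2:2])/[C:4](C)=[CH:7]\[N:8]=[CH:9]\C#N`. Read either one from the left. C9 is triply bonded to N8, which carries a formal positive charge. N8 is bound to C7, which carries a formal negative charge. C7 is bound to C4, C4 is doubly bonded to C10, and C10 holds the methyl carbon C2 with H2 on it. In both reactions H2 moves from C2 to C9: H2-C9 forms and H2-C2 breaks in the same step. Along the chain, C2-C10 rises to a double bond, C4-C7 rises to a double bond, C10-C4 drops to a single bond, and N8-C9 drops to a double bond.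

One thing differs, the group on C9. That group sits directly on a reacting atom, the carbon that gains H2. Three questions are open. How high is the barrier in each member? What does each transition state look like? Where does each step end?

The level is ωB97M-V/def2-TZVP//B3LYP-D3(BJ)/def2-SVP in the gas phase, the energies are given in electronic energy and a barrier is counted from the reactant at its lowest located minimum, unless something else is named. As for the barrier, going from the cyano member to the propyl member lowers the barrier in electronic energy above the reactant at its lowest located minimum at ωB97M-V/def2-TZVP//B3LYP-D3(BJ)/def2-SVP in the gas phase by 2.9 kcal/mol, from 16.6 kcal/mol to 13.7 kcal/mol.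

Now the transition states, beginning at the carbon that carries the group. How long is H2-C9 there, and how long is H2-C2 beside it? In the optimised structure, H2-C2 at the transition state of the propyl member, 1.30 Å, is shorter than H2-C9, 1.43 Å. Turning to the other member, H2-C9 at the transition state of the cyano member, 1.44 Å, is longer than H2-C2, 1.29 Å.

To compare how far the bonds have come, one definition is needed: the bond orders are of Wiberg's kind, in the IAO basis, at B3LYP-D3(BJ)/def2-SVP. Set side by side, the two members are about the same in the H2-C9 distance, the H2-C2 distance, the mean share of their change in bond order that the two forming and breaking bonds have made and the synchronicity, all at the transition state. Within each member, how do the two bonds stand against each other? At the transition state of the propyl member, H2-C2 and H2-C9 are about equally far along. In the same way, at the transition state of the cyano member, H2-C2 and H2-C9 are about equally far along. Along the path, the transition state is central in both members.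

Where does the step end? The reaction energy in electronic energy between the reactant and the product, each at its lowest located minimum at ωB97M-V/def2-TZVP//B3LYP-D3(BJ)/def2-SVP in the gas phase for the propyl member, -27.2 kcal/mol, is lower than that for the cyano member, -24.3 kcal/mol.

The two barriers can be set side by side once more: the barrier in electronic energy above the reactant at its lowest located minimum at B3LYP-D3(BJ)/def2-SVP in the gas phase for the propyl member, 11.0 kcal/mol, is lower than that for the cyano member, 13.9 kcal/mol.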